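Put yourself in the forecaster's seat. It could see the two structures, the bonds that change, the level and the medium, and it could see no number of the calculation. Look at what it looked at: `C[S:9]C.COc1ccc([C:5](=[O:3])[O:8][OH:7])cc1>>C[S:9](C)=[O:7].COc1ccc([C:5]([OH:3])=[O:8])cc1`. As drawn, from left to right, this step is an oxidation of a sulfide or thiophene at sulfur by a peracid. Partner A is `C[S:9]C`, which bears S9, and partner B is `COc1ccc([C:5](=[O:3])[O:8][OH:7])cc1`, which bears H7, O3, C5, O7 and O8.

Read the drawing with me. S9 carries two methyl groups. In the other molecule a benzene ring has a methoxy group opposite C5, C5 is double-bonded to O3 and singly bonded to O8, O8 is joined to O7, and O7 carries H7. On the right of the arrow, C5 is double-bonded to O8 and O3 carries the former H7. Which bonds must change? S9-O7 and H7-O3 form, while O7-H7 and O7-O8 break. O8-C5 rises to a double bond and C5-O3 drops to a single bond.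

What could you expect from that alone? The forecaster reasoned that S9 would act as a soft nucleophile and attack O7 along the axis of the weak peroxide bond. The forecaster judged that the two methyl groups should make S9 an electron-rich donor. It argued that the weak peroxide bond and such a sulfur should give a low barrier above the complex. The forecaster expected S9-O7 to stay long at the transition state because the peroxide bond would have only begun to lengthen. It pictured H7 still bound to O7 at that point. It expected H7-O3 to remain a long contact that would tighten only once S9-O7 was largely made. The forecaster concluded that both features should mark an early transition state.

Now open the calculation. The path runs in one stage, through a saddle point with a single imaginary frequency of 319i cm-1. What moves in that mode? S9-O7 makes up 52% of the stretching of the four forming and breaking bonds in the imaginary mode, and O7-O8 makes up 45% of the stretching of the four forming and breaking bonds in the imaginary mode.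

How high does that saddle point stand? Energies are given in electronic energy at ωB97M-V/def2-TZVP//B3LYP-D3(BJ)/def2-SVP in the gas phase, unless something else is named, and a barrier is counted from the complex of the two partners. The barrier in electronic energy above the complex of the two partners in the gas phase, always with the saddle point and the minima on both sides as optimised at B3LYP-D3(BJ)/def2-SVP, comes to 13.3 kcal/mol at B3LYP-D3(BJ)/def2-SVP, 11.7 kcal/mol at B3LYP/6-31G(d), 22.0 kcal/mol at M06-2X/6-311+G(d,p), 21.9 kcal/mol at ωB97X-D/def2-SVP and 19.8 kcal/mol at ωB97M-V/def2-TZVP. The blind forecast of 11.0 kcal/mol for the barrier in electronic energy above the complex of the two partners at ωB97M-V/def2-TZVP//B3LYP-D3(BJ)/def2-SVP in the gas phase lies 8.8 kcal/mol under the calculated value. Past the top comes a reaction energy in electronic energy between the minima at the two ends of the path at ωB97M-V/def2-TZVP//B3LYP-D3(BJ)/def2-SVP in the gas phase that comes to -55.3 kcal/mol.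

What does the climb cost each partner? The electronic distortion energy of partner B at B3LYP-D3(BJ)/def2-SVP in the gas phase, 26.9 kcal/mol, is larger than that of partner A, 0.6 kcal/mol. Against that stands an electronic interaction energy of -22.6 kcal/mol between the two distorted partners at the transition state at B3LYP-D3(BJ)/def2-SVP in the gas phase.

Next, the frontier orbitals. The two to place are the HOMO of partner A at -5.9 eV at B3LYP-D3(BJ)/def2-SVP and the LUMO of partner B at -1.5 eV at B3LYP-D3(BJ)/def2-SVP. The gap from the HOMO of partner A to the LUMO of partner B at B3LYP-D3(BJ)/def2-SVP, 4.3 eV, is smaller than the gap from the HOMO of partner B to the LUMO of partner A at B3LYP-D3(BJ)/def2-SVP, 8.0 eV. A word on terms before any charge appears: by bond order is meant the Wiberg bond order in the IAO basis, by charge the IAO charge, at B3LYP-D3(BJ)/def2-SVP. Partner A has given up 0.46 e of charge at the transition state, and partner B has taken up 0.46 e of charge at the transition state. Compare S9 with a charge of 0.12 e at the reactant end of the path with S9 with a charge of 0.44 e at the transition state. For the oxygen that leaves with the acid, put O8 with a charge of -0.17 e at the reactant end of the path beside O8 with a charge of -0.36 e at the transition state.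

Now the geometry, one contact at a time. The sulfur-oxygen contact can be sized against an S9-O7 distance of 1.53 Å at the product end of the path. The optimised structure has an S9-O7 distance of 2.13 Å at the transition state. The forecast of 2.05 Å for S9-O7 is 0.08 Å shorter than the calculated value and counts as a hit.

What about the proton's new partner? Its yardstick is an H7-O3 distance of 1.02 Å at the product end of the path. The computed structure carries an H7-O3 distance of 1.65 Å at the transition state. The forecast of 1.60 Å for H7-O3 is 0.05 Å shorter than the calculated value and counts as a hit. O7-H7 at the transition state, 1.01 Å, is shorter than H7-O3, 1.65 Å. The peroxide link shows an O7-O8 distance of 1.42 Å at the reactant end of the path and then an O7-O8 distance of 1.84 Å at the transition state. That bond has lengthened more than the forecaster expected.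

How far has each bond come when the top is reached? In bond orders, the bond order of S9-O7 at the transition state, 0.46, is larger than that of H7-O3, 0.15, and the bond order of O7-O8 at the transition state, 0.50, is smaller than that of O7-H7, 0.72. S9-O7 has covered 39% of the way to its product bond order at the transition state, and O7-O8 has covered 49% of the way to its product bond order. H7-O3 has covered 16% of the way to its product bond order, while O7-H7 has covered 7% of the way to its product bond order. On average the four forming and breaking bonds stand at 28% of their change in bond order. The blind forecast that the transition state would be early holds: the transition state is early.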